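`[CH:9]#[N+:6][O-:7].CC[C:3]#[C:5]C>>CC[c:3]1[o:7][n:6][cH:9][c:5]1C`

`CC(C)[C:9]#[N+:6][O-:7].CC[C:3]#[C:5]C>>CC[c:3]1[o:7][n:6][c:9](C(C)C)[c:5]1C`

Taken from left to right as drawn, each of the two reactions is a 1,3-dipolar cycloaddition of a nitrile oxide to an alkyne.

One change between the two structures, and it is on C9: C9 bears a hydrogen in the hydrogen member and an isopropyl group in the isopropyl member. On the left-hand side of each reaction stand two molecules. One is the nitrile oxide, with C9 triple-bonded to N6 and N6 bonded to O7, a positive formal charge on N6 and a negative one on O7. The other is the alkyne, with the triple bond C5-C3 between a methyl-bearing C5 and an ethyl-bearing C3. On the right-hand side stands one molecule, a five-membered ring running O7, N6, C9, C5, C3 and back to O7. For both members the right-hand side has two bonds that the left-hand side lacks: C9-C5 and O7-C3. Gone from the right-hand side are the two triple bonds, C9-N6 and C5-C3, whose atom pairs stay joined as ring bonds, and the formal charges on N6 and O7. The changed group sits directly on C9, an atom whose bonds change: on the left-hand side at the carbon end of the nitrile oxide, on the right-hand side on the ring atom between N6 and C5.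

Reactants and products keep the structures optimised at B3LYP-D3(BJ)/def2-SVP, where their harmonic frequencies are computed as well; only the kind of energy changes; level and medium stay B3LYP-D3(BJ)/def2-SVP and the gas phase; right-hand side less left-hand side, taken between the separate, relaxed molecules of the two sides: that is either member's reaction energy; a difference of 1.0 kcal/mol or less is too close to call; above that, the lower reaction energy is the more negative or less positive one; in the free energies the temperature is 298.15 K and each molecule is an ideal gas at 1 atm; where two molecules become one, the free motion of two is traded for vibration in one, and the entropy so lost puts the reaction energy in free energy above the electronic one.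

In electronic energy, -80.2 kcal/mol is computed as the reaction energy of the hydrogen member, -79.6 kcal/mol as that of the isopropyl member: too close to call, the difference being 0.6 kcal/mol.

The hydrogen member has a reaction energy of -61.7 kcal/mol in free energy, the isopropyl member one of -59.5 kcal/mol; the difference comes to 2.2 kcal/mol, and the lower value belongs to the hydrogen member.

The difference, the isopropyl member's reaction energy less the hydrogen member's, is itself a reaction energy: that of a formal exchange, the isopropyl member's reaction run forwards and the hydrogen member's run backwards.

Between electronic energy and free energy the shifts in reaction energy are +18.5 kcal/mol for the hydrogen member, +20.1 kcal/mol for the isopropyl member; with its sign, the difference is +0.6 kcal/mol before and +2.2 kcal/mol after the change, 1.6 kcal/mol apart.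

For 245 counted pairs from 172 reactions of the class, signs aside, the median is 17.8 kcal/mol for a reaction energy's shift and 0.7 kcal/mol for a difference's change, and 1.3 kcal/mol bounds the change in eight pairs out of ten; ranking is possible in electronic energy for 156 pairs: in free energy the ranking comes out the same in 143, opposite in none, too close to call in 13; this pair is one of the pairs counted for the class.

Looking ahead to the next pair of this class, the difference in free energy can be put equal to the one in electronic energy, a rule that is off by 1.3 kcal/mol or less eight times out of ten; the ranking is kept in 143 of 156 ranked pairs; one reaction energy alone shifts by 17.8 kcal/mol in the median, at least double the 0.7 kcal/mol of a difference; the counts compare one setting with the other and give no verdict on the harmonic treatment.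

Held against that rule, this pair's difference changes by 1.6 kcal/mol, outside the rule's 1.3 kcal/mol; and a ranking is possible in free energy (the hydrogen member lower) but not in electronic energy.

How often such an estimate holds was counted on some computed cases of the class; for further cases it may hold less often.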